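Student: I keep seeing different numbers quoted as "the barrier" for `CO[C@H:5]1[C:7](=O)[CH:1]=[C:8]1c1ccc(C#N)cc1>>CO/[CH:5]=[C:8](/c1ccc(C#N)cc1)[CH:1]=[C:7]=O`. Which one is the barrier?

Tutor: Let us start with the bonds and leave the energies aside for a moment. Read the labels across the arrow. C7-C5 breaks, and no new bond forms between atoms that were apart. C7-C1 rises to a double bond, so C7 ends up doubly bonded on both sides, to C1 and to its oxygen. C8-C5 rises to a double bond, and C1-C8 drops to a single bond. The reactant holds a four-membered ring. On the right of the arrow that ring is open: the methoxy group stands on C5 at one end of a chain, and the ring bearing the cyano group stays on C8.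

The step drawn here, read from left to right, is an electrocyclic ring opening of a cyclobutenone to a vinylketene.

Your question now splits into three plain ones. How high is the saddle point under one stated convention? From which point is it counted? How far does the figure move when the same geometries go to other levels?

We need the convention in place before any figure. Unless something else is named, an energy here is an electronic energy at ωB97M-V/def2-TZVP on geometries from B3LYP-D3(BJ)/def2-SVP in the gas phase, and a barrier is counted from the reactant at its lowest located minimum. On that footing, the calculation gives the step a 37.0 kcal/mol barrier in electronic energy above the reactant at its lowest located minimum at ωB97M-V/def2-TZVP//B3LYP-D3(BJ)/def2-SVP in the gas phase.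

Now the starting point. One molecule reacts here, so there are no separated partners to count from. The minimum at the reactant end of the path is a starting point of its own. Counting from there yields a 37.0 kcal/mol barrier in electronic energy above the minimum at the reactant end of the path at ωB97M-V/def2-TZVP//B3LYP-D3(BJ)/def2-SVP in the gas phase.

Next, keep the geometries and change the level. The barrier in electronic energy above the reactant at its lowest located minimum in the gas phase, always with the saddle point and the minima on both sides as optimised at B3LYP-D3(BJ)/def2-SVP, comes to 32.8 kcal/mol at B3LYP-D3(BJ)/def2-SVP, 33.2 kcal/mol at B3LYP-D3(BJ)/6-31G(d), 35.4 kcal/mol at PBE0-D3(BJ)/def2-SVP, 38.5 kcal/mol at ωB97X-D/def2-SVP and 37.0 kcal/mol at ωB97M-V/def2-TZVP. Take the level of the geometries as the reference for each comparison. In electronic energy in the gas phase, the change from B3LYP-D3(BJ)/def2-SVP to B3LYP-D3(BJ)/6-31G(d)//B3LYP-D3(BJ)/def2-SVP moves the barrier, counted from the reactant at its lowest located minimum, by 0.4 kcal/mol, which counts as about the same. Going on to the next one, in electronic energy in the gas phase, the change from B3LYP-D3(BJ)/def2-SVP to PBE0-D3(BJ)/def2-SVP//B3LYP-D3(BJ)/def2-SVP raises the barrier, counted from the reactant at its lowest located minimum, by 2.6 kcal/mol. The third comparison runs the same way: in electronic energy in the gas phase, the change from B3LYP-D3(BJ)/def2-SVP to ωB97X-D/def2-SVP//B3LYP-D3(BJ)/def2-SVP raises the barrier, counted from the reactant at its lowest located minimum, by 5.7 kcal/mol.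

Student: And where does the step lead?

Tutor: For that we look at the two ends of the path. The step ends with a 0.3 kcal/mol reaction energy in electronic energy between the minima at the two ends of the path at B3LYP-D3(BJ)/def2-SVP in the gas phase. The same step shows a 2.2 kcal/mol reaction energy in electronic energy between the minima at the two ends of the path at ωB97M-V/def2-TZVP//B3LYP-D3(BJ)/def2-SVP in the gas phase. A path's ends need not be the lowest conformers: between the lowest located minima of the two sides, ωB97M-V/def2-TZVP gives an electronic reaction energy of -2.8 kcal/mol, so the reaction as a whole is downhill.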